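Notes to self on the ring contraction `C=[C:8]1C[CH:2]=[N:3][N:4]=[C:5]1C>>C=[C:8]1C[CH:2]1[N:3]=[N+:4]=[C-:5]C`.

Start with what sits where in `C=[C:8]1C[CH:2]=[N:3][N:4]=[C:5]1C`. The ring has six atoms. C8 carries the exocyclic methylene group and is joined in the ring to C5 on one side and to a methylene carbon on the other. That methylene carbon leads on to C2, which bears one hydrogen and is drawn doubly bonded to N3. N3 is singly bonded to N4, and N4 is drawn doubly bonded to C5, which carries the methyl group. In `C=[C:8]1C[CH:2]1[N:3]=[N+:4]=[C-:5]C` a ring of three carbons is left: C8, the methylene carbon and C2. The chain N3, N4, C5 hangs off C2, with a formal positive charge on N4 and a formal negative charge on C5.

So the drawn changes are these. C8-C2 forms. C5-C8 breaks. C2-N3 drops to a single bond, and N4-N3 rises to a double bond. At the transition state the reacting atoms C8, C2, N3, N4 and C5 make a ring of five.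

What would one guess from the structures alone? The forecaster reasoned that a carbon-carbon bond is given up for one in a three-membered ring, and that a charge-separated chain replaces the conjugated one. It reasoned that the product should therefore lie above the reactant, so the transition state should be late. The forecaster mistakenly thought the exocyclic methylene on C8 would spread out whatever character develops at C8 as its bond to C5 stretches; in fact C8 is vinylic, not allylic, and that σ bond is orthogonal to the exocyclic π bond. It expected the closure onto C2 to be the demanding part. The forecaster concluded that C5-C8 would open ahead of the closure of C8-C2, and that the path would run in two stages through a single transition state. The barrier guess was expected to allow for this supposed allylic help against the cost of the product.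

Conventions for what comes next: energies are given in electronic energy at B3LYP-D3(BJ)/def2-SVP in the gas phase, unless something else is named, and a barrier is counted from the minimum at the reactant end of the path. Also, the charges are IAO charges and the bond orders are of Wiberg's kind, in the IAO basis.

Now walk the path from the reactant end, watching the distance from C8 to C2 and the bond from C8 to C5. The calculation gives this for a point on the way up: 25% into the stretch of the path in which the bonds change, the electronic energy at B3LYP-D3(BJ)/def2-SVP in the gas phase stands at 32.9 kcal/mol above the minimum at the reactant end of the path; C8-C2 is 2.02 Å long (bond order 0.14), C5-C8 is 1.62 Å long (0.93).

Next thing to look at is the top, with the same two contacts. By the calculation, 76% into that stretch the energy stands at 84.6 kcal/mol; C8-C2 is 1.57 Å long (bond order 0.83), C5-C8 is 2.15 Å long (0.34).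

Where does the transition state lie? The calculation says that the transition state comes at 76% of the stretch of the path in which the bonds change. On its position: the blind forecast that the transition state would be late holds: judged by how far the bond changes have come, the transition state is late.

Do the two carbon-carbon bonds change one by one? The calculation gives two markers: C8-C2 reaches half of its change at 53% of the stretch of the path in which the bonds change, and C5-C8 reaches half of its change at 65% of that stretch. At the top itself, C8-C2 is further along than C5-C8 at the transition state. On the sequence: the blind forecast that C5-C8 would change before C8-C2 along the path has the numbers leaning against it: they put C8-C2 ahead, though not by enough on every measure for a firm call. On the shape of the path: the forecast that the path would run in two stages does not hold: along the path the bonds change in one stage.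

How high is it? The path's own level gives a barrier of 84.6 kcal/mol in electronic energy above the minimum at the reactant end of the path at B3LYP-D3(BJ)/def2-SVP in the gas phase. The second level, on the same geometries, gives a barrier of 90.8 kcal/mol in electronic energy above the minimum at the reactant end of the path at ωB97M-V/def2-TZVP//B3LYP-D3(BJ)/def2-SVP in the gas phase. On the height: the blind forecast of 40.0 kcal/mol for the barrier in electronic energy above the minimum at the reactant end of the path at B3LYP-D3(BJ)/def2-SVP in the gas phase came out 44.6 kcal/mol too low.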